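`C1CC1[C:2]([CH:7]=[CH2:3])=[CH2:8].O=[N+]([O-])[CH:9]=[CH2:5]`

Both reactions join nitroethene, `[CH2:5]=[CH:9][N+](=O)[O-]`, to a diene that carries one group on C2, and the reacting atoms are the same six in each: C3, C7, C2, C8, C5 and C9. C3-C9 and C8-C5 form, C9-C5 drops to a single bond, and C7-C2 rises to a double bond while C3-C7 and C2-C8 drop to single bonds. The nitro group stays on C9 throughout.

Only the group on C2 differs: the cyclopropyl member starts from `[CH2:3]=[CH:7][C:2](=[CH2:8])C1CC1`, the methylsulfonyl member from `[CH2:3]=[CH:7][C:2](=[CH2:8])S(C)(=O)=O`. C2 takes part in neither new bond. It is bonded to C8, an end of the new C8-C5 bond, and C7 stands between it and C3, an end of the new C3-C9 bond. Does this exchange alter the barrier, and in which direction? Does it touch the two new bonds alike at the transition state, or one of them on its own? Where does each reaction end?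

For the energies here, energies are given in electronic energy at ωB97M-V/def2-TZVP//B3LYP-D3(BJ)/def2-SVP in the gas phase, unless something else is named, and a barrier is counted from the separated molecules. The members are compared by their exo transition states, and the endo ones are left out. The calculation finds that going from the cyclopropyl member to the methylsulfonyl member lowers the barrier in electronic energy above the separated molecules at ωB97M-V/def2-TZVP//B3LYP-D3(BJ)/def2-SVP in the gas phase by 1.3 kcal/mol, from 14.3 kcal/mol to 13.0 kcal/mol. For the method that produced the geometries, the barrier in electronic energy above the separated molecules at B3LYP-D3(BJ)/def2-SVP in the gas phase for the cyclopropyl member, 6.6 kcal/mol, and that for the methylsulfonyl member, 5.9 kcal/mol, are about the same.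

For the two transition states, the bond orders are of Wiberg's kind, in the IAO basis and the charges are IAO charges, at B3LYP-D3(BJ)/def2-SVP. How long is C8-C5, the bond next to the group, in each structure? C8-C5 at the transition state of the methylsulfonyl member, 2.11 Å, is longer than that bond at the transition state of the cyclopropyl member, 2.07 Å. Then comes C3-C9, with C7 between it and C2. C3-C9 at the transition state of the methylsulfonyl member, 2.46 Å, is shorter than that bond at the transition state of the cyclopropyl member, 2.53 Å. Which of the two new bonds has come further within each member? At the transition state of the cyclopropyl member, C3-C9 is less advanced than C8-C5, and at the transition state of the methylsulfonyl member, C8-C5 is further along than C3-C9. As for the position on the path, the transition state is early in both members. The reacting carbons carry charge as well. The charge on C9 at the transition state of the methylsulfonyl member, -0.10 e, is more positive than that at the transition state of the cyclopropyl member, -0.13 e, while the two members are about the same in the charge on C3, the charge on C8 and the charge on C5, all at the transition state.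

The step ends in a six-membered ring with C7-C2 as its double bond, `O=[N+]([O-])[C@H:9]1[CH2:3][CH:7]=[C:2](C2CC2)[CH2:8][CH2:5]1` for the cyclopropyl member and `CS(=O)(=O)[C:2]1=[CH:7][CH2:3][C@H:9]([N+](=O)[O-])[CH2:5][CH2:8]1` for the methylsulfonyl member. The reaction energy in electronic energy between the separate, relaxed molecules of the two sides at ωB97M-V/def2-TZVP//B3LYP-D3(BJ)/def2-SVP in the gas phase for the methylsulfonyl member, -54.3 kcal/mol, is lower than that for the cyclopropyl member, -52.0 kcal/mol. Does the C3-C9 distance at the transition state go along with the barrier here?

In this pair the lower barrier in electronic energy above the separated molecules at ωB97M-V/def2-TZVP//B3LYP-D3(BJ)/def2-SVP in the gas phase goes with the shorter C3-C9 distance at the transition state.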